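Here is the reaction, `FC(F)[C:5]#[N+:7][S-:3].C/[CH:1]=[N:2]/c1ccccc1>>C[C@@H:1]1[S:3][N:7]=[C:5](C(F)F)[N:2]1c1ccccc1`, and you begin with its bonds: C5-N2 and S3-C1 have to be made. The step drawn here, read from left to right, is a 1,3-dipolar cycloaddition of a nitrile sulfide to an imine. What has to be broken? Look at the right-hand side and you find every bonded pair of the left still joined. C5-N7 is a triple bond on the left and a double bond on the right. N2-C1 is a double bond on the left and drops to a single bond on the right.

What are the molecules you start from? The nitrile sulfide is an open chain: a difluoromethyl group on C5, then N7 with a formal positive charge, then S3 with a formal negative charge. The imine has a methyl group and a hydrogen on C1, and a phenyl group on N2.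

And the right-hand side? It is one neutral molecule, and it contains a ring of five atoms. Walk round that ring from C1 and you meet S3, N7, C5 and N2, then C1 again. The formal charges on N7 and S3 are gone. C5 carries the difluoromethyl group, with N2 as its new neighbour. N2 has three single bonds, to C1, to C5 and to the phenyl group. C1 has four different neighbours, the methyl group, the hydrogen, S3 and N2, and it is a stereocentre drawn with one configuration.

Reaction energies are differences between the separate, relaxed molecules of the two sides; all energies are electronic energies in the gas phase; one set of geometries, optimised at B3LYP-D3(BJ)/def2-SVP, serves both levels. The reaction energy of this step is -47.7 kcal/mol at B3LYP-D3(BJ)/def2-SVP, -53.4 kcal/mol at ωB97M-V/def2-TZVP; the shift is -5.7 kcal/mol. For this class (69 counted steps), the shift has its median at -5.4 kcal/mol; -6.8 kcal/mol to -4.4 kcal/mol holds eight of ten; this step, one of those counted, lies inside that span. As to a further step of the class, the class's rule gives its reaction energy at ωB97M-V/def2-TZVP as the one at B3LYP-D3(BJ)/def2-SVP less 5.4 kcal/mol; the margin is 1.4 kcal/mol (how far the span above reaches from its median); it is the shift's spread that the margin measures: how near either level comes to the true value is another matter. Worked on this step, -47.7 kcal/mol less 5.4 kcal/mol makes -53.1 kcal/mol; the calculation at ωB97M-V/def2-TZVP has -53.4 kcal/mol; 0.3 kcal/mol apart, inside the margin.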